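`N#CC[N:2]=[N+:8]=[N-:7].C[C:3](C)=[CH:1]C1CCC1`

A cyanomethyl group sits on N2 of the azide, two methyl groups sit on C3 of the alkene, and a cyclobutyl ring and one hydrogen sit on C1: `N#CC[N:2]=[N+:8]=[N-:7].C[C:3](C)=[CH:1]C1CCC1>>C[C:3]1(C)[N:7]=[N:8][N:2](CC#N)[C@H:1]1C1CCC1`. The far nitrogen N7 carries no group at all, and N8 stands between N7 and N2. As drawn, from left to right, this step is a 1,3-dipolar cycloaddition of an azide to an alkene. N2-C1 forms and N7-C3 forms, so the product holds a five-membered ring with N2, N8 and N7 in it.

The forecaster reasoned that the cyano group would lower the azide's orbitals and help the addition somewhat. It reasoned that the groups on the alkene would make the new bonds harder to establish, N7-C3 above all. The forecaster judged that these effects would roughly offset each other. Two new sigma bonds at the cost of two pi bonds should make the step clearly exothermic. The forecaster thought the two methyl groups on C3 would give some of that back.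

How high is the climb? The level is ωB97M-V/def2-TZVP//B3LYP-D3(BJ)/def2-SVP in the gas phase, the energies are given in electronic energy and a barrier is counted from the separated molecules, unless something else is named. The calculation gives a barrier that comes to 17.2 kcal/mol above the separated molecules, in electronic energy at ωB97M-V/def2-TZVP//B3LYP-D3(BJ)/def2-SVP in the gas phase. The blind forecast of 23.0 kcal/mol for the barrier in electronic energy above the separated molecules at ωB97M-V/def2-TZVP//B3LYP-D3(BJ)/def2-SVP in the gas phase was 5.8 kcal/mol too high.

Now the kind of energy, starting from that bare electronic value. Next comes a barrier that comes to 18.3 kcal/mol above the separated molecules, in electronic energy with zero-point energy at ωB97M-V/def2-TZVP//B3LYP-D3(BJ)/def2-SVP in the gas phase. Enthalpy brings a barrier that comes to 17.7 kcal/mol above the separated molecules, in enthalpy at ωB97M-V/def2-TZVP//B3LYP-D3(BJ)/def2-SVP in the gas phase. Free energy opens with a barrier that comes to 32.0 kcal/mol above the separated molecules, in free energy (harmonic, 1 atm) at ωB97M-V/def2-TZVP//B3LYP-D3(BJ)/def2-SVP in the gas phase. Treating the low modes brings a barrier that comes to 32.4 kcal/mol above the separated molecules, in free energy (low modes after Grimme, 1 atm) at ωB97M-V/def2-TZVP//B3LYP-D3(BJ)/def2-SVP in the gas phase. A standard state is the reference amount of each molecule per volume at which a free energy is quoted: a fixed concentration for a dissolved species, a fixed pressure for a gas. Changing it leaves a barrier that comes to 30.1 kcal/mol above the separated molecules, in free energy (harmonic, 1 M) at ωB97M-V/def2-TZVP//B3LYP-D3(BJ)/def2-SVP in the gas phase. With the low modes treated as well, the climb stands at a barrier that comes to 30.5 kcal/mol above the separated molecules, in free energy (low modes after Grimme, 1 M) at ωB97M-V/def2-TZVP//B3LYP-D3(BJ)/def2-SVP in the gas phase.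

Then the method, on unchanged geometries. With the saddle point and the minima on both sides kept as optimised at B3LYP-D3(BJ)/def2-SVP, the barrier in electronic energy above the separated molecules in the gas phase comes to 10.6 kcal/mol at B3LYP-D3(BJ)/def2-SVP, 9.3 kcal/mol at B3LYP-D3(BJ)/6-31G(d), 14.7 kcal/mol at M06-2X/6-31G(d), 19.2 kcal/mol at ωB97X-D/def2-TZVP and 17.2 kcal/mol at ωB97M-V/def2-TZVP. Take the changes one at a time, each starting from the level of the geometry. In electronic energy in the gas phase, the change from B3LYP-D3(BJ)/def2-SVP to B3LYP-D3(BJ)/6-31G(d)//B3LYP-D3(BJ)/def2-SVP lowers the barrier, counted from the separated molecules, by 1.3 kcal/mol. Next, in electronic energy in the gas phase, the change from B3LYP-D3(BJ)/def2-SVP to M06-2X/6-31G(d)//B3LYP-D3(BJ)/def2-SVP raises the barrier, counted from the separated molecules, by 4.1 kcal/mol. Finally, in electronic energy in the gas phase, the change from B3LYP-D3(BJ)/def2-SVP to ωB97X-D/def2-TZVP//B3LYP-D3(BJ)/def2-SVP raises the barrier, counted from the separated molecules, by 8.6 kcal/mol.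

Two solvents are on hand, each with two continuum models. Acetonitrile comes first. At B3LYP-D3(BJ)/def2-SVP, in electronic energy, a conductor-like polarizable continuum model of acetonitrile in place of the gas phase raises the barrier, counted from the separated molecules, by 1.9 kcal/mol. At B3LYP-D3(BJ)/def2-SVP, in electronic energy, the SMD (solvation model based on density) continuum model of acetonitrile in place of the gas phase moves the barrier, counted from the separated molecules, by 1.0 kcal/mol: the two values count as about the same. Toluene comes next. At B3LYP-D3(BJ)/def2-SVP, in electronic energy, a conductor-like polarizable continuum model of toluene in place of the gas phase raises the barrier, counted from the separated molecules, by 1.1 kcal/mol. At B3LYP-D3(BJ)/def2-SVP, in electronic energy, the SMD (solvation model based on density) continuum model of toluene in place of the gas phase moves the barrier, counted from the separated molecules, by 0.3 kcal/mol: the two values count as about the same.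

That leaves where the step leads, the finished ring. The path closes with a reaction energy that comes to -29.9 kcal/mol between the minima at the two ends of the path, in electronic energy at ωB97M-V/def2-TZVP//B3LYP-D3(BJ)/def2-SVP in the gas phase. Another figure is a reaction energy that comes to -24.6 kcal/mol between the minima at the two ends of the path, in electronic energy at B3LYP-D3(BJ)/def2-SVP in the gas phase. The calculation also has a reaction energy that comes to -36.4 kcal/mol between the separate, relaxed molecules of the two sides, in electronic energy at ωB97M-V/def2-TZVP//B3LYP-D3(BJ)/def2-SVP in the gas phase. The blind forecast of -32.0 kcal/mol for the reaction energy in electronic energy between the separate, relaxed molecules of the two sides at ωB97M-V/def2-TZVP//B3LYP-D3(BJ)/def2-SVP in the gas phase was 4.4 kcal/mol too high.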